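The question is how high the barrier of the step `CCC/[C:8]([N:6]=[N+:4]=[N-:3])=[N:1]\C>>CCC[c:8]1[n:6][n:4][n:3][n:1]1C` stands, and what that number depends on. C8 carries the propyl group and the azide chain, which runs through N6 and N4 to the terminal N3. N1 is joined to C8 by a double bond and carries the methyl group. As drawn, one new bond forms, N1-N3. C8-N6 gains double-bond character, and N1-C8 and N6-N4 each drop to a single bond. The product has a five-membered ring of one carbon and four nitrogens.

As drawn, from left to right, this step is an azide-tetrazole ring closure.

The forecaster reasoned that the N1 lone pair would have to turn toward N3 and that the azide chain would have to bend. Both motions should cost energy. It also expected repulsion between N1 and N3 on their approach. The propyl and methyl groups should help the closure slightly. The forecaster reasoned that a closure within one molecule would pay only the conformational cost of bringing N1 and N3 together. The forecaster expected the new nitrogen-nitrogen sigma bond and the stabilization of the ring to make the closure exothermic. It expected the reactant to give up only the stabilization of the azide.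

For the numbers that now come, the level is ωB97M-V/def2-TZVP//B3LYP-D3(BJ)/def2-SVP in the gas phase and the energies are given in electronic energy, unless something else is named; a barrier is counted from the reactant at its lowest located minimum. The calculation finds a 14.1 kcal/mol barrier in electronic energy above the reactant at its lowest located minimum at ωB97M-V/def2-TZVP//B3LYP-D3(BJ)/def2-SVP in the gas phase for this closure. The blind forecast of 20.0 kcal/mol for the barrier in electronic energy above the reactant at its lowest located minimum at ωB97M-V/def2-TZVP//B3LYP-D3(BJ)/def2-SVP in the gas phase was 5.9 kcal/mol too high.

The same saddle point can be quoted in other currencies. Next in the sequence comes a 13.4 kcal/mol barrier in electronic energy with zero-point energy above the reactant at its lowest located minimum at ωB97M-V/def2-TZVP//B3LYP-D3(BJ)/def2-SVP in the gas phase. Then comes a 13.1 kcal/mol barrier in enthalpy above the reactant at its lowest located minimum at ωB97M-V/def2-TZVP//B3LYP-D3(BJ)/def2-SVP in the gas phase. The harmonic treatment yields a 13.3 kcal/mol barrier in free energy (harmonic, 1 atm) above the reactant at its lowest located minimum at ωB97M-V/def2-TZVP//B3LYP-D3(BJ)/def2-SVP in the gas phase. The free energy of activation is the difference in free energy between the transition state and the reactant, and it is the quantity that enters the rate of a step. Replacing the treatment of the soft vibrations yields a 13.6 kcal/mol barrier in free energy (low modes after Grimme, 1 atm) above the reactant at its lowest located minimum at ωB97M-V/def2-TZVP//B3LYP-D3(BJ)/def2-SVP in the gas phase. Moving the standard state as well yields a 13.6 kcal/mol barrier in free energy (low modes after Grimme, 1 M) above the reactant at its lowest located minimum at ωB97M-V/def2-TZVP//B3LYP-D3(BJ)/def2-SVP in the gas phase.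

The step leads on to a -22.9 kcal/mol reaction energy in electronic energy between the minima at the two ends of the path at ωB97M-V/def2-TZVP//B3LYP-D3(BJ)/def2-SVP in the gas phase. Beside it stands a -16.7 kcal/mol reaction energy in electronic energy between the minima at the two ends of the path at B3LYP-D3(BJ)/def2-SVP in the gas phase. The last entry is a -22.9 kcal/mol reaction energy in electronic energy between the separate, relaxed molecules of the two sides at ωB97M-V/def2-TZVP//B3LYP-D3(BJ)/def2-SVP in the gas phase. The blind forecast of -16.0 kcal/mol for the reaction energy in electronic energy between the separate, relaxed molecules of the two sides at ωB97M-V/def2-TZVP//B3LYP-D3(BJ)/def2-SVP in the gas phase was 6.9 kcal/mol too high.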